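`O=[N+](c1cn2CC[C@@]([CH2:5][N:7]3[CH2:1][CH2:2][CH:8]([c:6]4ccc(F)cc4)[CH2:4][CH2:3]3)(Oc2n1)C)[O-]`

Begin at the nitro group on the imidazole, whose ring is fused to a second ring holding an oxygen. Follow that second ring to its quaternary carbon, which carries a methyl group and the methylene C5. C5 leads to N7, the nitrogen of a piperidine, and the ring atoms run C3-C4-C8-C2-C1-N7, with C3 bonded back to N7. C8 holds C6, the attached carbon of a fluorophenyl group. Those ring atoms are the moving part. The motion is a piperidine ring moving out of its chair. C6 on C8 is equatorial and C5 on N7 is axial in the starting chair. The path starts from this chair, which need not be the lower one. OrbMol v2 (a neural network potential) provided the structures and energies.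

The forecaster began from the point that this chair was not the best one for the ring: the aryl group on C8 sat comfortably equatorial, but the neopentyl-like arm on N7 hung axial over the axial hydrogens on C4 and C2, with its quaternary neighbour adding to the trouble. That cost was taken as already paid in the reference minimum. A plain carbocyclic ring set the yardstick for the climb and for the twist-boat, and piperidine was judged somewhat softer, its carbon–nitrogen torsions being taken as cheaper (probably a mistake, since in a tertiary amine they usually cost at least as much as carbon–carbon ones) and its nitrogen carrying no hydrogen to eclipse. Leaving the chair was also thought to let C5 swing outward to a roomier spot, with the nitrogen relaxing its pyramid, which gave back part of the axial strain both on the way up and at the end. The aryl group could stay pseudo-equatorial and ride along as a passive weight, and the distant nitroimidazole bicycle was allowed only weak contacts and perhaps a faint electrostatic pull on the arm. The forecaster therefore settled on a barrier a little below the plain-ring value and an end form only a little above the start.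

The two minima are a chair and a boat-like form. The potential aims to copy ωB97M-V/def2-TZVPD. The sum of the three bond angles at N7 moves from about 340° through 342° at the transition state to about 345°. The total pucker of the ring moves from 0.56 Å through 0.55 Å in the transition state to 0.72 Å. The zero is the first minimum, with gas-phase electronic energy. The path makes a climb of 12.2 kcal/mol to the saddle point. The path started from a single starting conformer. The guess for the barrier, 8.5 kcal/mol, ended up 3.7 kcal/mol too low. Counted from the start, the final form is 7.4 kcal/mol higher. For the end minus the start the guess stood at 3.0 kcal/mol, 4.4 kcal/mol too low. The boat-like form then faces 4.8 kcal/mol for the reverse step. The opposite chair lies beyond this step and was not calculated.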